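Question: for the addition of `[H]/[O+]=[C-:8]\[OH:1]` to `C=[C:2]=[C:4](C)C`, giving `C=C(C(=O)O)C(C)C`, how high is the barrier at each of the levels applied to the optimised structures?

At the saddle point the reacting atoms form a ring of five: C8, O1, H1, C4 and C2. With labels the two starting molecules are `[H]/[O+]=[C-:8]\[OH:1]` and `C=[C:2]=[C:4](C)C`. C8 is the carbon that carries the formal negative charge and two oxygen atoms; O1 is the hydroxyl oxygen next to it, and H1 is the hydrogen on O1. C2 is the middle carbon of the allene, and C4 is the end that bears two methyl groups. Two bonds form: C8-C2 is a new bond, and C4-H1 is a new bond. One bond breaks: O1-H1 is lost. In the product `C=[C:2]([C:8](O)=[O:1])[CH:4](C)C` the bond C8-O1 rises to a double bond, while C4-C2 drops to a single bond, as does the bond drawn double from C8 to its other oxygen. The other double bond of the allene, from C2 to the methylene end, stays as drawn.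

The geometries were optimised at B3LYP-D3(BJ)/def2-SVP, and every other level is a single point on them. What does each level give for the climb to this saddle point, and what belongs to the dispersion term? One convention comes ahead of the energies: what follows is electronic energy at B3LYP-D3(BJ)/def2-SVP in the gas phase wherever nothing else is named, with each barrier counted from the separated molecules.

For the barriers, on the geometries optimised at B3LYP-D3(BJ)/def2-SVP, the saddle point's and those of the minima on both sides, the barrier in electronic energy above the separated molecules in the gas phase comes to 9.3 kcal/mol at B3LYP-D3(BJ)/def2-SVP, 14.3 kcal/mol at B3LYP/def2-SVP and 16.9 kcal/mol at M06-2X/def2-TZVP.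

As for the dispersion correction, at B3LYP-D3(BJ)/def2-SVP, in electronic energy, the D3(BJ) dispersion term lowers the barrier, counted from the separated molecules, by 5.0 kcal/mol.

The remaining level enters as a shift: set against B3LYP-D3(BJ)/def2-SVP, M06-2X/def2-TZVP//B3LYP-D3(BJ)/def2-SVP raises the barrier, counted from the separated molecules, by 7.5 kcal/mol, both in electronic energy in the gas phase.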